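Which bonds have to be made, and which broken, in `C/[N:6]=[N+:3](\C)[N-:5]C.c1coc([C:7]#[CH:8])n1>>C[N:6]1[N:3](C)[N:5](C)[C:7](c2ncco2)=[CH:8]1`? The step drawn here, read from left to right, is a 1,3-dipolar cycloaddition of an azimine to an alkyne. Two bonds have to be made: N6-C8 and N5-C7. And which break? None, as drawn: every atom keeps all the neighbours it has on the left of the arrow. N6-N3 drops to a single bond, and C8-C7 drops to a double bond. N3-N5 is drawn as a single bond on both sides.

What do you see in the azimine? It is an open chain of three nitrogens, with N3 in the middle and N6 and N5 at the two ends. Each of the three nitrogens carries one methyl group. N3 bears the formal positive charge and N5 the formal negative charge, while N6 has no formal charge and is joined to N3 by the double bond.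

What about the alkyne? C7 and C8 share the triple bond. C8 is the terminal carbon and bears one hydrogen. C7 bears a five-membered ring of three carbons, one oxygen and one nitrogen, and the ring carbon bonded to C7 stands between the ring oxygen and the ring nitrogen. None of the atoms of that ring is among the reacting atoms.

Which end meets which? N6, the uncharged end of the chain, bonds to C8, the carbon with the hydrogen. N5, the negative end, bonds to C7, the carbon with the ring.

What is new in the product? It has a five-membered ring of N6, N3, N5, C7 and C8, closed by the two new bonds, and no nitrogen in it bears a formal charge.

Both barriers count from the separated molecules, at B3LYP-D3(BJ)/def2-SVP, with geometries and harmonic frequencies of that level, as ideal gases at 298.15 K and 1 atm each; in this class two molecules meet at the saddle point. From electronic to Gibbs free energy a barrier adds three changes: zero-point energy, thermal enthalpy, and entropy times minus the temperature. 10.3 kcal/mol in electronic energy, 23.3 kcal/mol in free energy: a correction of +13.0 kcal/mol. Two molecules become one unit at the saddle point, so free motion turns into vibration: the entropy term alone comes to +12.4 kcal/mol. 338 reactions counted for the class: a median correction of +13.7 kcal/mol, four in five between +12.1 kcal/mol and +14.7 kcal/mol; here it lies inside that range. What to try on a further reaction of the class: add 13.7 kcal/mol, allow a margin of 1.6 kcal/mol; at least four cases in five stayed inside that. This reaction's own sum, 24.0 kcal/mol, misses the computed 23.3 kcal/mol by 0.7 kcal/mol: inside the margin.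

How often such an estimate holds was counted on some computed cases of the class; for further cases it may hold less often.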